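I start with what is drawn. The dipole is `Br[C:3]#[N+:1][O-:6]`. Its carbon end C3 carries the bromine. Its other end is O6, with a formal negative charge and nothing else attached. N1 sits between them with a formal positive charge. The alkene partner is `C[C:4]1=[CH:7]C1`, a ring of three carbons. C4 bears the methyl group. C7 bears only a hydrogen. The third ring atom is a methylene, joined to both.

Now the fork. There are two ends on each partner, and two ways to pair them. I take the methyl-bearing carbon at carbon path as `Br[C:3]#[N+:1][O-:6].C[C:4]1=[CH:7]C1>>C[C@:4]12C[C@H:7]1[O:6][N:1]=[C:3]2Br`. Here C3-C4 forms and O6-C7 forms. The product is `C[C@]12C[C@H]1ON=C2Br`, with the methyl group next to the bromine-bearing carbon. The methyl-bearing carbon at oxygen path is `Br[C:3]#[N+:1][O-:6].C[C:4]1=[CH:7]C1>>C[C@:4]12C[C@H:7]1[C:3](Br)=[N:1][O:6]2`. Here C3-C7 forms and O6-C4 forms. The product is `C[C@:4]12C[C@H:7]1[C:3](Br)=[N:1][O:6]2`, with the methyl-bearing carbon attached to the ring oxygen. In each path the reacting atoms close a ring of five atoms at the transition state. In each, the drawn triple bond C3-N1 ends as a double bond, and the double bond C4-C7 ends as a single bond.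

What would one expect before any number? The forecaster reasoned that the methyl group would push electron density toward the unsubstituted C7. It reasoned that C3 would be the stronger acceptor end of the dipole, and that bromine would not change this ordering. The forecaster concluded that C7 should pair best with C3, and that O6 would then close onto C4. It thought that size should point the same way: oxygen would be the small terminus, and the bromine-bearing end would sit badly beside the methyl-bearing carbon. The forecaster expected that the methyl-bearing carbon at oxygen path would have the lower barrier. The forecaster also reasoned that a methyl group should be a weak perturbation and that a very reactive alkene would compress the difference.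

Now I need energies, and a convention for them: the level is ωB97M-V/def2-TZVP//B3LYP-D3(BJ)/def2-SVP in the gas phase and the energies are given in electronic energy, unless something else is named; a barrier is counted from the separated molecules. On the direction, the blind forecast that the methyl-bearing carbon at oxygen path would have the lower barrier holds: the barrier in electronic energy above the separated molecules at ωB97M-V/def2-TZVP//B3LYP-D3(BJ)/def2-SVP in the gas phase on the methyl-bearing carbon at oxygen path, 7.6 kcal/mol, is lower than that on the methyl-bearing carbon at carbon path, 9.3 kcal/mol. The blind forecast of 2.5 kcal/mol for the gap by which the methyl-bearing carbon at oxygen path would lie below the other, both barriers taken in electronic energy above the separated molecules at ωB97M-V/def2-TZVP//B3LYP-D3(BJ)/def2-SVP in the gas phase, came out 0.8 kcal/mol too large, which counts as a hit.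

I commit to the gap itself. In the calculation, the barrier in electronic energy above the separated molecules at ωB97M-V/def2-TZVP//B3LYP-D3(BJ)/def2-SVP in the gas phase of the methyl-bearing carbon at carbon path lies 1.7 kcal/mol above that of the methyl-bearing carbon at oxygen path. By these barriers, the methyl-bearing carbon at oxygen path is favoured over the methyl-bearing carbon at carbon path, of the paths computed.

Next question: what sets the two transition states apart? I look at how far the new bonds have come. One definition before that: the bond orders are of Wiberg's kind, in the IAO basis, at B3LYP-D3(BJ)/def2-SVP. I take the methyl-bearing carbon at carbon path. There C3-C4 has covered 19% of the way to its product bond order at the transition state of the methyl-bearing carbon at carbon path, and O6-C7 has covered 17% of the way to its product bond order. As to their sequence, C3-C4 and O6-C7 are about equally far along at the transition state of the methyl-bearing carbon at carbon path. I turn to the methyl-bearing carbon at oxygen path. There C3-C7 has covered 19% of the way to its product bond order at the transition state of the methyl-bearing carbon at oxygen path, and O6-C4 has covered 14% of the way to its product bond order. I leave those two figures as they stand.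

How do the averages compare? Side by side, the mean share of their change in bond order that the two forming bonds have made at the transition state of the methyl-bearing carbon at oxygen path, 17%, and that at the transition state of the methyl-bearing carbon at carbon path, 18%, are about the same. On the position along the path, the transition state is early in both paths. How evenly do the bond changes run? The computed structures say that the synchronicity at the transition state of the methyl-bearing carbon at carbon path, 0.92, is larger than that at the transition state of the methyl-bearing carbon at oxygen path, 0.84.

Where do the two products end up? For the product side, the reaction energy in electronic energy between the separate, relaxed molecules of the two sides at ωB97M-V/def2-TZVP//B3LYP-D3(BJ)/def2-SVP in the gas phase on the methyl-bearing carbon at carbon path, -81.2 kcal/mol, is higher than that on the methyl-bearing carbon at oxygen path, -83.0 kcal/mol.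

One check remains: the same barriers at the level of the geometries. There the barrier in electronic energy above the separated molecules at B3LYP-D3(BJ)/def2-SVP in the gas phase on the methyl-bearing carbon at oxygen path, 3.4 kcal/mol, is lower than that on the methyl-bearing carbon at carbon path, 4.7 kcal/mol.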